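Here is the step on the board: `[H]/[N:6]=[CH:9]/[CH:5]=[CH:4]/N.C[CH3:2]>>C[CH2:2][CH:4](N)/[CH:5]=[CH:9]\[NH2:6]`. The bonds that change in this step: a carbon-carbon bond forms, a hydrogen-nitrogen bond forms, a carbon-hydrogen bond breaks, a carbon-carbon single bond becomes a double bond, a carbon-carbon double bond becomes a single bond and a carbon-nitrogen double bond becomes a single bond; the members of its class, steps that start from two molecules, drawn from a public data set and recomputed here, share this pattern. The class takes in which changing bonds share an atom and leaves out all else in a structure; in size the members go up to 9 non-hydrogen atoms.

Which bonds have to be made and broken? C4-C2 forms and N6-H2 forms, while C2-H2 breaks. What are the two molecules? One is ethane: C2 is one of its two carbons, and it bears H2, two further hydrogens on that carbon and the methyl group. The other is an open chain that you can read as N6, C9, C5, C4. N6 carries one hydrogen and a double bond to C9; C9 and C5 carry one hydrogen each; C5 has a double bond to C4, and C4 carries one hydrogen and an amino group. Which atom of the chain bonds to C2? That is C4, the carbon with the amino group. Which atom takes H2? That is N6, at the other end of the chain. And the double bonds of the chain? N6-C9 drops to a single bond, C4-C5 drops to a single bond, and C5-C9 rises to a double bond. At the saddle point the reacting atoms form a ring of six atoms. What is new in the product? C4 now bears an ethyl group beside its amino group and hydrogen, and N6 is an amino nitrogen with two hydrogens.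

Both barriers count from the separated molecules, at B3LYP-D3(BJ)/def2-SVP in the gas phase, with geometries and harmonic frequencies of that level; in this class two molecules meet at the saddle point. At absolute zero the vibrations still hold energy, the zero-point energy; its change up to the saddle point corrects the electronic barrier. In electronic energy the barrier is 38.3 kcal/mol, with zero-point energy 37.7 kcal/mol: this step's correction comes to -0.6 kcal/mol. Counted over 48 of the class's steps, the correction has a median of -1.2 kcal/mol; the middle four fifths reach from -2.0 kcal/mol to -0.3 kcal/mol; the step told here lies inside that range. With only the electronic barrier of a further step in hand: take off 1.2 kcal/mol, keep 0.9 kcal/mol as margin; at least four of five counted steps lay inside. Checked on this step itself: 37.1 kcal/mol from the rule, 37.7 kcal/mol from the calculation, a distance of 0.6 kcal/mol, inside the margin. This step's electronic barrier is better taken from ωB97M-V/def2-TZVP, which on the same geometries gives 45.5 kcal/mol.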